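The bonds to be made in `Clc1ccc([N:4]=[N+:5]=[N-:1])cc1.C[C:8]([N+](=O)[O-])=[CH2:3]>>C[C@:8]1([N+](=O)[O-])[N:4](c2ccc(Cl)cc2)[N:5]=[N:1][CH2:3]1` are N4-C8, between the azide nitrogen that carries the aryl ring and the alkene carbon that carries the substituents, and N1-C3, between the terminal azide nitrogen and the methylene end of the alkene; in the same step N4-N5 drops to a single bond and C8-C3 drops to a single bond. One molecule is an aryl azide, with a chain of three nitrogen atoms. N4 is attached to a benzene ring that has a chlorine atom para to it, N5 in the middle of the chain has a formal positive charge, and N1 at the free end has a formal negative charge. The other molecule is a nitroalkene with three carbons: C8 holds a methyl group and a nitro group, and C3 is a methylene end with two hydrogens, joined to C8 by the double bond. The new ring has five atoms: N4, N5, N1, C3 and C8. In it C8 bears four different groups and is a stereocentre, N4 is a neutral nitrogen bearing the aryl ring, N5 and N1 are neutral and share a double bond, and C3 is a ring methylene. Of this reaction's class 31 reactions are computed by us and summarised on a card (the numbers of one class's reactions, counted together); each is, as drawn, a 1,3-dipolar cycloaddition of an azide to an alkene; they all pair an azide with 1,1-dicyanoethene or a 1,1-disubstituted alkene; the card takes, of each reaction, the path that bonds the substituted carbon of the alkene to the substituted nitrogen of the azide. At ωB97M-V/def2-TZVP//B3LYP-D3(BJ)/def2-SVP in the gas phase, all energies are electronic; a barrier counts from the separated molecules. The card's barriers: median 17.8 kcal/mol; eight in ten from 16.0 kcal/mol to 20.4 kcal/mol. Tried on its own members, each left out in turn, the median of the others misses the calculated barrier by 1.3 kcal/mol on the mean; 77% of these estimates lie within two kcal/mol. The estimate for this reaction is 17.8 kcal/mol: the median of the members beside it. Calculated, this reaction's barrier is 17.2 kcal/mol. That lies inside the span of the card's middle eight tenths. The estimate is 0.6 kcal/mol too high; this miss is smaller than the card's mean error, 1.3 kcal/mol. At the saddle point, eight of ten of the card's reactions show N4-C8 at 2.17 Å to 2.32 Å; estimate 2.20 Å, calculation 2.22 Å; eight of ten of the card's reactions show N1-C3 at 1.88 Å to 2.10 Å; estimate 2.02 Å, calculation 1.98 Å. Which of the two forming bonds is the longer, the estimate has right: N4-C8.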